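`C/[N:3]=[CH:2]/[C:8](C(F)(F)F)=[C:4](C)[CH3:9]>>C[NH:3]/[CH:2]=[C:8](/C(F)(F)F)[C:4](C)=[CH2:9]`

`CC(C)[C:8](/[CH:2]=[N:3]/C)=[C:4](C)[CH3:9]>>CC(C)/[C:8](=[CH:2]/[NH:3]C)[C:4](C)=[CH2:9]`

One class holds both reactions shown: taken from left to right as drawn, either one is a [1,5] sigmatropic shift of hydrogen from a methyl group, cis to the imine carbon and facing the lone pair of nitrogen, to the nitrogen of a 1-azadiene, giving a dienamine.

Common to the trifluoromethyl member and the isopropyl member is a chain of five atoms, N3, C2, C8, C4 and C9, with a methyl group on N3 and a further methyl group on C4. The left-hand side of each reaction is an azadiene, with H9 on C9, which is a methyl carbon. The right-hand side is a dienamine, with the former H9 on N3 and C9 as a methylene end. The N3-H9 bond is new, and the C9-H9 bond is gone. C2-N3 drops to a single bond, and so does C4-C8. C8-C2 rises to a double bond, and so does C9-C4. The one group changed from one member to the other stands on C8: a trifluoromethyl group in the trifluoromethyl member, an isopropyl group in the isopropyl member. It stands on C8 on the left-hand and the right-hand side alike, so it sits on an atom whose bonds change, next to C2 and C4. N3 and C9, the two atoms that hold H9 on one side or the other, each lie two bonds from C8.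

The four numbers rest on the structures optimised at B3LYP-D3(BJ)/def2-SVP; the reaction energies compared are electronic ones, for the gas phase; a difference of 1.0 kcal/mol or less is too close to call; above that, the lower reaction energy is the more negative or less positive one; right-hand side less left-hand side, taken between the reactant and the product, each at its lowest located minimum: that is either member's reaction energy.

The reaction energies at B3LYP-D3(BJ)/def2-SVP are -2.2 kcal/mol (the trifluoromethyl member) and 2.7 kcal/mol (the isopropyl member); the trifluoromethyl member's reaction energy is the lower of the two, by 4.9 kcal/mol.

At B3LYP-D3(BJ)/def2-TZVP the trifluoromethyl member shows a reaction energy of -2.2 kcal/mol, the isopropyl member one of 2.6 kcal/mol: the trifluoromethyl member is lower in reaction energy by 4.8 kcal/mol.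

On paper, the isopropyl member's reaction forwards and the trifluoromethyl member's backwards add up to an exchange, whose energy is the isopropyl member's reaction energy less the trifluoromethyl member's.

From B3LYP-D3(BJ)/def2-SVP to B3LYP-D3(BJ)/def2-TZVP, 0.0 kcal/mol is the shift of the trifluoromethyl member's reaction energy and -0.1 kcal/mol that of the isopropyl member's; the difference between the two changes by 0.1 kcal/mol, from +4.9 kcal/mol to +4.8 kcal/mol.

For 57 pairs from 46 reactions of the class, 0.2 kcal/mol is the median size of a difference's change, 0.3 kcal/mol that of a reaction energy's shift; in eight pairs out of ten the change is 0.8 kcal/mol or less; 50 pairs can be ranked at B3LYP-D3(BJ)/def2-SVP, and at B3LYP-D3(BJ)/def2-TZVP the ranking is unchanged in 46, reversed in none and lost, as too close, in 4; this pair is part of that count.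

For a pair of the class that was not counted, take the difference as it stands at B3LYP-D3(BJ)/def2-SVP and use that value at B3LYP-D3(BJ)/def2-TZVP: eight pairs out of ten stay within 0.8 kcal/mol; the ranking is kept in 46 of 50 ranked pairs; one reaction energy alone shifts by 0.3 kcal/mol in the median, more than the 0.2 kcal/mol of a difference but short of double; the counts compare one setting with the other and give no verdict on either level.

This pair: a change of 0.1 kcal/mol in the difference, within the 0.8 kcal/mol that covers eight pairs in ten; and the trifluoromethyl member keeps the lower reaction energy from B3LYP-D3(BJ)/def2-SVP to B3LYP-D3(BJ)/def2-TZVP.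

How often such an estimate holds was counted on some computed cases of the class; for further cases it may hold less often.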